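`C[C@H:7]1[CH:1]=[C:8](C=O)[CH2:9][C:2]1=[O:4]>>C/[CH:7]=[CH:1]/[C:8](C=O)=[CH2:9].[C-:2]#[O+:4]`

`C[C@H:7]1[CH:1]=[C:8](c2ccc([N+](=O)[O-])cc2)[CH2:9][C:2]1=[O:4]>>C/[CH:7]=[CH:1]/[C:8](c1ccc([N+](=O)[O-])cc1)=[CH2:9].[C-:2]#[O+:4]`

The two reactions drawn here belong to one class: read from left to right, each is a cheletropic loss of carbon monoxide from a cyclic ketone to a diene.

The single change between the two structures is the group on C8: a formyl group in the formyl member, a 4-nitrophenyl group in the 4-nitrophenyl member. Every other atom of the two reactants is drawn alike. Each reactant is a five-membered cyclic ketone with one double bond in the ring. Round the ring, the carbonyl carbon C2, which bears O4, is joined to C7, a stereocentre that carries a methyl group; C7 is joined to C1, a ring carbon with one hydrogen; C1 is double-bonded to C8; C8 is joined to the methylene carbon C9; and C9 closes the ring to C2. In both reactions two bonds break, C7-C2 and C9-C2, the two ring bonds at the carbonyl carbon. Neither reaction draws a bond between atoms that start unbonded. C7-C1 rises to a double bond, C8-C9 rises to a double bond, and C1-C8 drops to a single bond. The changed group stands on neither breaking bond: its carbon C8 is directly bonded to C9, one end of C9-C2. C2 and O4 leave as carbon monoxide, drawn with a triple bond and opposite formal charges on the two atoms. The other product is an open-chain diene with a methylene end at C9, the C7-C1 double bond drawn trans, the methyl group on C7 and the formyl or 4-nitrophenyl group on C8.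

The barriers are given in electronic energy, in the gas phase; no structure is optimised anew for either level: the geometries are those of B3LYP-D3(BJ)/def2-SVP; gaps of 1.0 kcal/mol or less are left uncalled; for either member a barrier is the height above the reactant at its lowest located minimum. The formyl member's barrier stands at 49.8 kcal/mol and the 4-nitrophenyl member's at 53.1 kcal/mol at B3LYP/def2-SVP: the formyl member has the lower barrier, by 3.3 kcal/mol. The formyl member comes to a barrier of 49.6 kcal/mol at B3LYP-D3(BJ)/def2-SVP, the 4-nitrophenyl member to one of 52.4 kcal/mol, a gap of 2.8 kcal/mol with the formyl member as the lower. Between B3LYP/def2-SVP and B3LYP-D3(BJ)/def2-SVP the two barriers move by -0.2 kcal/mol (the formyl member) and -0.7 kcal/mol (the 4-nitrophenyl member); taken as the 4-nitrophenyl member's barrier less the formyl member's, the gap is +3.3 kcal/mol at B3LYP/def2-SVP and +2.8 kcal/mol at B3LYP-D3(BJ)/def2-SVP, a move of 0.5 kcal/mol. Among 320 counted pairs that 264 reactions of the class form, the same change of level moves a barrier by 1.0 kcal/mol in the median and a pair's gap by 0.3 kcal/mol, sizes without sign; eight of ten gaps move by 0.6 kcal/mol or less; of the 129 pairs whose gap is called at B3LYP/def2-SVP, the order at B3LYP-D3(BJ)/def2-SVP is the same in 110, the reverse in none and too close to call in 19; the count takes in this pair too. As for a further pair of this class, take the gap at B3LYP/def2-SVP as the estimate of the gap at B3LYP-D3(BJ)/def2-SVP, usually to within 0.6 kcal/mol; the barriers themselves move at least twice as far: 1.0 kcal/mol in the median against 0.3 kcal/mol; what is counted is what the change of level does to a pair's gap, not the error of either level. Worked on this pair: a move of 0.5 kcal/mol, within the allowance of 0.6 kcal/mol; the order of the two holds, with the formyl member the lower at B3LYP/def2-SVP as at B3LYP-D3(BJ)/def2-SVP.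

How often such an estimate holds was counted on some computed cases of the class; for further cases it may hold less often.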